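What has to happen to the bonds in `[H]/N=[N+:6]1/C(=N/[H])[CH-:4][CH2:9]1>>[H]/N=C([CH:4]=[CH2:9])/[N:6]=N/[H]`, and how high is the barrier of this step?

Start with the bonds by their labels: C9-N6 breaks, and C4-C9 rises to a double bond. A carbon-nitrogen bond breaks and a carbon-carbon single bond becomes a double bond: this step and the other members of its class, steps that start from one molecule, taken from a public data set and computed anew, share this pattern of bonds. In the steps of one class the same bonds change and the same ones share an atom; the members have at most 10 non-hydrogen atoms.

The reactant is one neutral molecule built on a four-membered ring. In that ring N6 is bonded to C9, C9 to C4, C4 to an unlabelled carbon, and that carbon to N6. N6 bears the formal positive charge, and outside the ring it has a double bond to a second nitrogen, which carries one hydrogen. C4 bears the formal negative charge and one hydrogen, and C9 is a methylene carbon with two hydrogens. The unlabelled ring carbon has a double bond to a nitrogen outside the ring, and this nitrogen also carries one hydrogen.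

In the product the ring is open and both formal charges are gone. C4 and C9 now share a double bond, and a vinyl group stands on the former ring carbon, with C9 as its methylene end. N6 now has two neighbours, that carbon and its outer nitrogen.

Measured from the minimum at the reactant end of the path, the two barriers share one level, B3LYP-D3(BJ)/def2-SVP, which also gave geometries and harmonic frequencies; the gas counts as ideal, 1 atm, 298.15 K; in this class one molecule passes through the saddle point. Zero-point energy, thermal enthalpy and entropy all change on the way up; the first two changes, and minus the temperature times the third, make the electronic barrier a free energy of activation. This step's barrier goes from 9.7 kcal/mol in electronic energy to 8.9 kcal/mol in free energy: by -0.8 kcal/mol. In the 74 steps counted for this class the median correction is -1.0 kcal/mol, four in five from -1.6 kcal/mol to -0.5 kcal/mol; this step's correction lies inside that range. On a further step of the class take 1.0 kcal/mol off the electronic barrier and keep a margin of 0.6 kcal/mol: that held in at least four of five counted steps. For this step the median correction gives 8.7 kcal/mol, the computed barrier 8.9 kcal/mol: a gap of 0.2 kcal/mol, inside the margin.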